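Take the drawn structure, `[S:3]([C@@H]1C[C@H]([C@H](O[C@@H]1CO)OC(C)C)O)[C@@H:9]1[O:1][CH2:2][C@@H:6]([OH:4])[C@@H:8]([C@H:5]1[OH:10])[OH:7]`. At one end an isopropyl group sits on an oxygen that leads to the first ring, at a carbon bonded to both that oxygen and the ring oxygen. Walking around this ring, we pass a carbon bearing a hydroxymethyl group, then a carbon bearing the sulfur S3, then a methylene, then a carbon bearing a hydroxyl. The neural network potential OrbMol v2 gave geometries and energies. From S3 the path crosses to C9 of the second ring, C9-C5-C8-C6-C2-O1, the part that moves. C9 holds S3 and is bonded to the ring oxygen O1; C5, C8 and C6 carry the hydroxyl oxygens O10, O7 and O4; C2 is a methylene. What happens here is a tetrahydropyran ring moving out of its chair. The drawing leaves questions open. Where do S3 and the hydroxyls sit in the starting chair? What form does the ring reach? Does its pucker deepen along the way, and what does the passage cost? A chair lies at the start and a boat-like form at the end. The chair is the one in which S3 on C9 is equatorial, O10 on C5 is equatorial, O7 on C8 is equatorial and O4 on C6 is equatorial. The potential was trained to match ωB97M-V with def2-TZVPD. The ring's puckering amplitude reads 0.58 Å at the top of the barrier, against 0.58 Å in the chair and 0.72 Å in the boat-like form. Gas-phase electronic energy is meant, measured from the starting form. The path passes through a saddle point 8.4 kcal/mol above the start. One initial conformer lies behind the barrier. The second minimum sits 7.0 kcal/mol above the first. The boat-like form faces a barrier of 1.4 kcal/mol for the way back. This is the first leg of a ring inversion; the way on to the other chair was not computed.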